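Each member is a four-membered ring ketone, `COC[C@@:6]1(C)[C:9](=O)[CH:2]=[C:7]1C` for methoxymethyl and `C[C:7]1=[CH:2][C:9](=O)[C@:6]1(C)c1ccoc1` for 3-furyl. The ring holds C9, the carbonyl carbon; C2, which carries one hydrogen; C7, which carries a methyl group and is doubly bonded to C2; and C6, a saturated carbon that joins C7 to C9. C6 carries a methyl group in both members, and its second group is the one change: methoxymethyl in one, 3-furyl in the other. In the step, C9-C6 breaks and the ring opens. C7-C6 rises to a double bond, C9-C2 rises to a double bond, and C2-C7 drops to a single bond. The varied group sits directly on C6, one end of the breaking bond.

The forecaster reasoned that C6 would develop a p orbital at the transition state. It argued that a group able to overlap with that orbital should stabilize the transition state. The 3-furyl ring was expected to offer such overlap, with its conjugation partly switched on at that point. The forecaster judged that methoxymethyl would behave close to a plain alkyl group. It assumed that the rest of the opening would be identical in both members. The forecaster expected the 3-furyl member to have the lower barrier and gave a size for the gap.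

Barriers are counted from the minimum at the reactant end of the path; unless something else is named they are given in electronic energy, in the gas phase, at ωB97M-V/def2-TZVP//B3LYP-D3(BJ)/def2-SVP. On the direction of the effect, the blind forecast that the 3-furyl member would have the lower barrier holds: the barrier in electronic energy above the minimum at the reactant end of the path at ωB97M-V/def2-TZVP//B3LYP-D3(BJ)/def2-SVP in the gas phase for the methoxymethyl member, 31.8 kcal/mol, is higher than that for the 3-furyl member, 29.8 kcal/mol. Set side by side, the barrier in electronic energy above the minimum at the reactant end of the path at ωB97M-V/def2-TZVP//B3LYP-D3(BJ)/def2-SVP in the gas phase of the 3-furyl member lies 2.0 kcal/mol below that of the methoxymethyl member. The blind forecast of 3.0 kcal/mol for the gap by which the 3-furyl member would lie below the other, both barriers taken in electronic energy above the minimum at the reactant end of the path at ωB97M-V/def2-TZVP//B3LYP-D3(BJ)/def2-SVP in the gas phase, came out 1.0 kcal/mol too large, which counts as a hit.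

The varied group stands on C6. Bond orders are Wiberg bond orders in the IAO basis and charges are IAO charges, at B3LYP-D3(BJ)/def2-SVP. The next bond to ask about is C9-C6, with the charges at its two ends. The two members are about the same in the share of its change in bond order that C9-C6 has made, the charge on C9 and the charge on C6, all at the transition state. Along the path, the transition state is late in both members.

The step ends at the open-chain products `COC/C(C)=C(\C)C=C=O` and `C/C(C=C=O)=C(/C)c1ccoc1`. The reaction energy in electronic energy between the minima at the two ends of the path at ωB97M-V/def2-TZVP//B3LYP-D3(BJ)/def2-SVP in the gas phase for the methoxymethyl member, 5.1 kcal/mol, is higher than that for the 3-furyl member, 3.3 kcal/mol.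

The method behind the geometries has its own figure for each member. For the first it comes to a 27.9 kcal/mol barrier in electronic energy above the minimum at the reactant end of the path at B3LYP-D3(BJ)/def2-SVP in the gas phase for the methoxymethyl member. Beside it stands a 25.1 kcal/mol barrier in electronic energy above the minimum at the reactant end of the path at B3LYP-D3(BJ)/def2-SVP in the gas phase for the 3-furyl member.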